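The reaction starts at the reactant end of the path from two separate molecules, and it is drawn as `C[C:4]#[N+:1][N-:9]c1ccc(C#N)cc1.COC(=O)[C:5]#[N:7]>>COC(=O)[c:5]1[n:9](-c2ccc(C#N)cc2)[n:1][c:4](C)[n:7]1`. The step drawn here, read from left to right, is a 1,3-dipolar cycloaddition of a nitrile imine to a cyano group.

One molecule, `C[C:4]#[N+:1][N-:9]c1ccc(C#N)cc1`, holds the chain C4, N1, N9. C4 carries a methyl group and is joined to N1 by a triple bond. N1 bears the formal positive charge and is joined to N9 by a single bond. N9 bears the formal negative charge and carries a benzene ring. That ring holds a cyano group of its own, which has no labels and is drawn alike on both sides. The other molecule, `COC(=O)[C:5]#[N:7]`, has C5 carrying the ester group and joined to N7 by a triple bond.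

Two bonds form as drawn, C4-N7 and N9-C5. Each end of the chain meets one atom of the cyano group of the other molecule: C4 meets N7, and N9 meets C5. The product holds a five-membered ring. C4-N1 and N7-C5 lie in that ring, and neither is drawn as a triple bond there. The product is drawn with no formal charges.

Following the path takes two conventions. Unless the sentence names something else, read every energy as electronic energy at B3LYP-D3(BJ)/def2-SVP in the gas phase and every barrier as measured from the complex of the two partners. The bond orders are of Wiberg's kind, in the IAO basis and the charges are IAO charges. Where on the path does the transition state lie? 27% of the stretch of the path in which the bonds change lies before the transition state.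

How far have the bond changes come at that point? Judged by how far the bond changes have come at the transition state, 18% on average (under 40% early, over 60% late), the transition state is early; the per cent of the stretch says where it lies on the way, which is another measure.

The atoms to look at are C4 and N7 on one side, N9 and C5 on the other. What do C4-N7 and N9-C5 measure at the transition state, and where does the energy stand? 27% of the way along the stretch of the path in which the bonds change, the electronic energy at B3LYP-D3(BJ)/def2-SVP in the gas phase lies 9.3 kcal/mol above the complex of the two partners; C4-N7 measures 2.09 Å (bond order 0.28), N9-C5 measures 2.31 Å (0.19).

How high is the barrier? The climb comes to a barrier of 9.3 kcal/mol in electronic energy above the complex of the two partners at B3LYP-D3(BJ)/def2-SVP in the gas phase. Beside it stands a barrier of 11.3 kcal/mol in electronic energy above the complex of the two partners at ωB97M-V/def2-TZVP//B3LYP-D3(BJ)/def2-SVP in the gas phase. The path has a single stage.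

Toward the close of the stretch in which the bonds change, what do C4-N7 and N9-C5 measure, and where does the energy stand? 98% of the way along the stretch of the path in which the bonds change, the electronic energy at B3LYP-D3(BJ)/def2-SVP in the gas phase lies 53.3 kcal/mol below the complex of the two partners; C4-N7 measures 1.40 Å (bond order 1.22), N9-C5 measures 1.45 Å (1.14). From the point at 98% of that stretch the energy has 14.1 kcal/mol yet to fall to the minimum at the product end of the path. The step has a reaction energy that comes to -67.4 kcal/mol in electronic energy between the minima at the two ends of the path at B3LYP-D3(BJ)/def2-SVP in the gas phase.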